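The bonds to be made and broken are named by the atom labels of the reaction as drawn: `C[C:3](=[O:2])[CH:7]=[C:4]=[O:10].COCC[CH:5]=[O:8]>>COCC[C@@H:5]1[O:2][C:3](C)=[CH:7][C:4](=[O:10])[O:8]1`. The step drawn here, read from left to right, is a [4+2] cycloaddition of an alpha-oxoketene with a carbonyl compound to a 1,3-dioxin-4-one.

One partner, `C[C:3](=[O:2])[CH:7]=[C:4]=[O:10]`, is acetylketene. Its C3 bears a methyl group and is doubly bonded to O2; C7 carries one hydrogen, with a single bond to C3 and a double bond to C4; and C4, the ketene carbon, is doubly bonded to O10. The other partner, `COCC[CH:5]=[O:8]`, is an aldehyde. Its carbon C5 carries one hydrogen and is doubly bonded to O8, and a two-carbon chain links C5 to a methoxy group. That chain and the methyl group on C3 lie outside the labelled atoms that change their bonds.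

Two bonds form, and each joins the two partners. O2-C5 links the ketone oxygen of the alpha-oxoketene to the aldehyde carbon, and C4-O8 links the ketene carbon to the aldehyde oxygen. No bond breaks outright. Within the alpha-oxoketene, O2-C3 drops to a single bond, C3-C7 rises to a double bond and C7-C4 drops to a single bond. In the aldehyde, C5-O8 drops to a single bond.

The product, `COCC[C@H:5]1[O:8][C:4](=[O:10])[CH:7]=[C:3](C)[O:2]1`, has a new six-membered ring made of O2, C3, C7, C4, O8 and C5. C5 now bears two ring oxygens, O2 and O8, beside its hydrogen and the methoxyethyl chain, and it is a stereocentre of the configuration drawn. C4 now bears O8 and keeps O10 as a carbonyl oxygen outside the ring.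

Counted from the complex of the two partners: electronic energies, gas phase, geometries from B3LYP-D3(BJ)/def2-SVP throughout. At B3LYP-D3(BJ)/def2-SVP the saddle point lies 2.6 kcal/mol below the separated molecules and above the complex to which they first bind, 6.9 kcal/mol below them: the barriers here count from that complex. The depth of the complex is no sharp number here: in a double-zeta basis close partners borrow each other's basis functions, and that lowers both the complex and the transition state by a few kcal/mol against the separated molecules. +2.1 kcal/mol: by so much this step's barrier moves from B3LYP-D3(BJ)/def2-SVP, 4.3 kcal/mol, to B3LYP-D3(BJ)/def2-TZVP, 6.4 kcal/mol. The class's own record, 248 steps computed alike: a median move of +1.7 kcal/mol, eight of ten from +0.8 kcal/mol to +2.4 kcal/mol: this step lies inside that span. In eight of ten or more of these steps the class's median, added to the barrier at B3LYP-D3(BJ)/def2-SVP, gave the barrier at B3LYP-D3(BJ)/def2-TZVP to within 0.9 kcal/mol: on a next step of the class computed alike allow for that much. For this step too the sum came within the allowance: 6.0 kcal/mol, 0.4 kcal/mol from its barrier at B3LYP-D3(BJ)/def2-TZVP; taken as it is, the barrier at B3LYP-D3(BJ)/def2-SVP misses that at B3LYP-D3(BJ)/def2-TZVP by 2.1 kcal/mol; this step is one of the 248 steps counted.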